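Reading `O=[C:2]=[C:4](F)F.CC[C:8]#[C:1]C(F)(F)F>>CC[C:8]1=[C:1](C(F)(F)F)[C:2](=O)[C:4]1(F)F` from left to right, two bonds have to be made, C4-C8 and C2-C1, and none is drawn as broken outright. C4-C2, the carbon-carbon double bond of `O=[C:2]=[C:4](F)F`, drops to a single bond. C1-C8, the triple bond of `CC[C:8]#[C:1]C(F)(F)F`, is drawn as a double bond in `CC[C:8]1=[C:1](C(F)(F)F)[C:2](=O)[C:4]1(F)F`. C8 carries the ethyl group and C1 the trifluoromethyl group, while C4 carries the two fluorines and C2 keeps its oxygen. The new bonds therefore join C4 to the ethyl-bearing carbon and C2 to the trifluoromethyl-bearing carbon. C1, C2, C4 and C8 make up the four-membered ring of the drawn product. The step drawn here, read from left to right, is a [2+2] cycloaddition of a ketene with an alkyne to a cyclobutenone.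

The saddle point of this step and the minima on both sides were optimised at B3LYP-D3(BJ)/def2-SVP, and each of the two remaining levels enters as a single point on those same geometries. How high is the barrier at the level of the geometry? What does a change of level do to that number, and in which direction? What becomes of the reaction energy between the two ends of the path? The setting, unless another is named: electronic energy, B3LYP-D3(BJ)/def2-SVP, the gas phase, with a barrier measured from the complex of the two partners.

The shifts come ahead of the barriers themselves. M06-2X/6-311+G(d,p) brings a new functional and a new basis set. In electronic energy in the gas phase, the change from B3LYP-D3(BJ)/def2-SVP to M06-2X/6-311+G(d,p)//B3LYP-D3(BJ)/def2-SVP raises the barrier, counted from the complex of the two partners, by 1.8 kcal/mol. PBE0-D3(BJ)/def2-SVP brings a new functional on the basis set of the geometry. In electronic energy in the gas phase, the change from B3LYP-D3(BJ)/def2-SVP to PBE0-D3(BJ)/def2-SVP//B3LYP-D3(BJ)/def2-SVP lowers the barrier, counted from the complex of the two partners, by 2.0 kcal/mol.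

With both shifts stated, the barriers themselves can stand side by side, and what follows concerns this saddle point alone. Level after level on the same structures (the saddle point and the minima on both sides, from B3LYP-D3(BJ)/def2-SVP), the barrier in electronic energy above the complex of the two partners in the gas phase reads 9.1 kcal/mol at B3LYP-D3(BJ)/def2-SVP, 10.9 kcal/mol at M06-2X/6-311+G(d,p) and 7.1 kcal/mol at PBE0-D3(BJ)/def2-SVP.

The same three levels also apply to the two ends of the path, with the four-membered ring closed at the product end. The calculation arrives at a reaction energy of -69.0 kcal/mol between the minima at the two ends of the path, in electronic energy at B3LYP-D3(BJ)/def2-SVP in the gas phase. Next in the series comes a reaction energy of -68.3 kcal/mol between the minima at the two ends of the path, in electronic energy at M06-2X/6-311+G(d,p)//B3LYP-D3(BJ)/def2-SVP in the gas phase. The series closes with a reaction energy of -78.8 kcal/mol between the minima at the two ends of the path, in electronic energy at PBE0-D3(BJ)/def2-SVP//B3LYP-D3(BJ)/def2-SVP in the gas phase.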